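In `C[N:6]([CH2:7][CH:2]=[CH2:1])[C:8](C(N)=O)=[CH2:3]` the nitrogen N6 carries three carbon groups: a methyl group, the allyl chain that runs over C7 and C2 to C1, and the vinyl carbon C8. C8 bears a primary carboxamide group and is doubly bonded to the methylene end C3. The product `C/[N:6]=[C:8](\C(N)=O)[CH2:3][CH2:1][CH:2]=[CH2:7]` tells what has to happen. C3-C1 forms and N6-C7 breaks. C8-N6 rises to a double bond while C3-C8 drops to a single bond, and in the allyl part C7-C2 rises to a double bond while C2-C1 drops to a single bond. The reacting atoms form a ring of six atoms at the transition state, and the shape examined is the boat.

From the structures alone, the forecaster reasoned that the carboxamide group on C8 would stabilise the starting material through conjugation with the nitrogen lone pair, a mistaken premise, since the N6 lone pair delocalises onto C3 and not into a group on C8. This supposed conjugation, it reasoned, should add to the barrier and should trim the energy released. The forecaster thought that the exchange of bond types across the step should be intrinsically favourable, so that the product should lie distinctly under the reactant. The forecaster argued that a boat would cost extra energy over a chair, and it reasoned that the barrier should therefore lie somewhat above that of a chair shift of this type.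

A convention comes before any energy: unless something else is named, an energy here is an electronic energy at ωB97M-V/def2-TZVP on geometries from B3LYP-D3(BJ)/def2-SVP in the gas phase, and a barrier is counted from the reactant at its lowest located minimum. For the climb to the saddle point the calculation gives a 42.4 kcal/mol barrier in electronic energy above the reactant at its lowest located minimum at ωB97M-V/def2-TZVP//B3LYP-D3(BJ)/def2-SVP in the gas phase. As to that height, the blind forecast of 33.0 kcal/mol for the barrier in electronic energy above the reactant at its lowest located minimum at ωB97M-V/def2-TZVP//B3LYP-D3(BJ)/def2-SVP in the gas phase lies 9.4 kcal/mol under the calculated value. The blind forecast of -12.0 kcal/mol for the reaction energy in electronic energy between the separate, relaxed molecules of the two sides at ωB97M-V/def2-TZVP//B3LYP-D3(BJ)/def2-SVP in the gas phase lies 5.8 kcal/mol under the calculated value.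

The same saddle point can be quoted in other kinds of energy. With the vibrations included, going from electronic energy to electronic energy with zero-point energy at B3LYP-D3(BJ)/def2-SVP in the gas phase lowers the barrier, counted from the reactant at its lowest located minimum, by 1.4 kcal/mol. One step further, going from electronic energy to enthalpy at B3LYP-D3(BJ)/def2-SVP in the gas phase lowers the barrier, counted from the reactant at its lowest located minimum, by 1.8 kcal/mol. The harmonic free energy comes next, and the computed result is a 41.7 kcal/mol barrier in free energy (harmonic, 1 atm) above the reactant at its lowest located minimum at ωB97M-V/def2-TZVP//B3LYP-D3(BJ)/def2-SVP in the gas phase. The treatment of low modes after Grimme places the entropy of each vibration between that of a harmonic oscillator and that of a free rotor, the closer to the rotor the softer the vibration, while zero-point energy and enthalpy stay harmonic. Treated in this way, the step has a 41.5 kcal/mol barrier in free energy (low modes after Grimme, 1 atm) above the reactant at its lowest located minimum at ωB97M-V/def2-TZVP//B3LYP-D3(BJ)/def2-SVP in the gas phase. With the other standard state it has a 41.5 kcal/mol barrier in free energy (low modes after Grimme, 1 M) above the reactant at its lowest located minimum at ωB97M-V/def2-TZVP//B3LYP-D3(BJ)/def2-SVP in the gas phase.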